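Start with the drawing, `C[B:1](C)[C@H:8]1[CH:3]=[CH:4][CH:9]=[C:2]1CC#N>>C[B:1](C)[C@@H:3]1[CH:8]=[C:2](CC#N)[CH:9]=[CH:4]1`: a dimethylboryl group sits on ring carbon C8, which also carries a hydrogen, and the neighbouring ring carbon C2 carries a cyanomethyl group. As drawn, from left to right, this step is a [1,5]-sigmatropic shift of a boryl group around a cyclopentadiene ring.

Now the reactant, `C[B:1](C)[C@H:8]1[CH:3]=[CH:4][CH:9]=[C:2]1CC#N`. The ring has five carbons, in the order C8, C3, C4, C9, C2, and C2 closes back onto C8. C3-C4 and C9-C2 are the two double bonds as drawn, which leaves C8 as the one saturated ring carbon and the stereocentre of the molecule. C3, C4 and C9 each carry one hydrogen; C2 carries none. Boron has three carbon neighbours, its two methyl groups and C8, and no formal charge. The cyanomethyl chain is a methylene carbon on C2 ending in the cyano group, and none of its bonds takes part. C8 has two ring neighbours, C2 and C3, and the boron ends up on C3, the hydrogen-bearing one of the pair.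

So B1-C8 breaks and B1-C3 forms. C8-C2 rises to a double bond, C4-C9 rises to a double bond, C3-C4 drops to a single bond, and C9-C2 drops to a single bond. In the product, `C[B:1](C)[C@H:3]1[CH:4]=[CH:9][C:2](CC#N)=[CH:8]1`, C3 is the saturated carbon and the stereocentre, bearing boron and its hydrogen. C8 bears one hydrogen and is doubly bonded to C2, which still holds the cyanomethyl group. C8 now stands between the boron-bearing carbon and the cyanomethyl-bearing carbon.

The geometries come from B3LYP-D3(BJ)/def2-SVP; the barriers, electronic energies in the gas phase, count from the reactant at its lowest located minimum. This step's barrier reads 5.1 kcal/mol at B3LYP/def2-SVP and 5.6 kcal/mol at B3LYP-D3(BJ)/def2-SVP, a move by +0.5 kcal/mol. That move has a median of +0.1 kcal/mol in its class (44 steps computed alike) and runs from -0.9 kcal/mol to +0.8 kcal/mol in eight of ten: this step lies inside that span. The class's median move, +0.1 kcal/mol, is small: what counts on a next step of this class computed alike is the allowance: the barrier at B3LYP/def2-SVP with the median added came within 1.0 kcal/mol of the barrier at B3LYP-D3(BJ)/def2-SVP in eight of ten or more of these steps. For this step the sum is 5.2 kcal/mol and the barrier at B3LYP-D3(BJ)/def2-SVP 5.6 kcal/mol: 0.4 kcal/mol apart, within the allowance; taken as it is, the barrier at B3LYP/def2-SVP misses that at B3LYP-D3(BJ)/def2-SVP by 0.5 kcal/mol; this step is itself among the 44 steps counted.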